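Start with the ring as drawn, `N#C[C@H:7]1[C:6](=O)[CH:1]=[C:5]1OC(F)(F)F`. It is a four-membered ring. Going round it one meets C7, C6, C1 and C5. C7 bears the cyano group and one hydrogen. C6, its neighbour, is the ring carbonyl carbon. C1 bears one hydrogen and is doubly bonded to C5. C5 bears the trifluoromethoxy group and is also joined to C7.

Which bonds change? C6-C7 breaks, and the ring opens. C6-C1 rises to a double bond, which gives a ketene group at C6. C5-C7 rises to a double bond as well, and C1-C5 drops to a single bond. The labelled reaction is `N#C[C@H:7]1[C:6](=O)[CH:1]=[C:5]1OC(F)(F)F>>N#C/[CH:7]=[C:5](\OC(F)(F)F)[CH:1]=[C:6]=O`.

What separates two paths that change the same bonds? The alkene of the product can come out in two forms. The Z-alkene path ends in `N#C/[CH:7]=[C:5](/[CH:1]=[C:6]=O)OC(F)(F)F`, with the cyano group cis to the trifluoromethoxy group. The E-alkene path is drawn from `N#C[C@@H:7]1[C:6](=O)[CH:1]=[C:5]1OC(F)(F)F`, the other configuration at C7, and ends in `N#C/C=C(\C=C=O)OC(F)(F)F`, with these two groups trans. The two drawings of the reactant are mirror images, and either enantiomer can take either path.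

What should the cyano group do as the ring opens? The forecaster pictured the cyano group rotating outward on the Z-alkene path and inward on the E-alkene path. The forecaster argued that a pi acceptor should prefer the inward rotation, because its empty orbital could take up density from the breaking bond. The forecaster thought that the slender linear cyano group would carry little cost on that inward path. It reasoned that the oxygen on C5 would raise the electron density of the breaking bond and make this inward stabilization slightly more worthwhile. The forecaster judged that cyano would be only a moderate acceptor. The forecaster expected that the E-alkene path would have the lower barrier, and it expected a gap in keeping with that moderate strength.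

Barriers are counted from the reactant at its lowest located minimum; unless something else is named they are given in electronic energy, in the gas phase, at ωB97M-V/def2-TZVP//B3LYP-D3(BJ)/def2-SVP. As for the two barriers, the blind forecast that the E-alkene path would have the lower barrier does not hold: the barrier in electronic energy above the reactant at its lowest located minimum at ωB97M-V/def2-TZVP//B3LYP-D3(BJ)/def2-SVP in the gas phase on the Z-alkene path, 19.4 kcal/mol, is lower than that on the E-alkene path, 21.4 kcal/mol. The blind forecast of 1.5 kcal/mol for the gap by which the E-alkene path would lie below the other, both barriers taken in electronic energy above the reactant at its lowest located minimum at ωB97M-V/def2-TZVP//B3LYP-D3(BJ)/def2-SVP in the gas phase, came out 3.5 kcal/mol too large.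

Now the two paths can be set side by side. In the calculation, the barrier in electronic energy above the reactant at its lowest located minimum at ωB97M-V/def2-TZVP//B3LYP-D3(BJ)/def2-SVP in the gas phase of the E-alkene path lies 2.0 kcal/mol above that of the Z-alkene path. Of the two, the Z-alkene path is favoured over the E-alkene path, of the paths computed.

Next come the saddle points themselves. The bond orders are of Wiberg's kind, in the IAO basis, at B3LYP-D3(BJ)/def2-SVP. The transition state is central in both paths. For the breaking bond, the two paths are about the same in the C6-C7 distance and the share of its change in bond order that C6-C7 has made, all at the transition state.

What of the two products? The reaction energy in electronic energy between the separate, relaxed molecules of the two sides at ωB97M-V/def2-TZVP//B3LYP-D3(BJ)/def2-SVP in the gas phase on the Z-alkene path, -3.8 kcal/mol, is higher than that on the E-alkene path, -6.7 kcal/mol.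

How do the two paths compare on a second set of barriers? The barrier in electronic energy above the reactant at its lowest located minimum at B3LYP-D3(BJ)/def2-SVP in the gas phase on the E-alkene path, 18.2 kcal/mol, is higher than that on the Z-alkene path, 15.3 kcal/mol.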